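`COC(C)(C)[C:1]#[CH:3].C[S:4][OH:5]>>COC(C)(C)[C:1](=[CH2:3])[S@@:4](C)=[O:5]`

`CC(C)(c1cccc(Cl)c1)[C:1]#[CH:3].C[S:4][OH:5]>>CC(C)(c1cccc(Cl)c1)[C:1](=[CH2:3])[S@@:4](C)=[O:5]`

Read from left to right, both reactions drawn here are of one class: each is a syn addition of a sulfenic acid to an alkyne over five centres, giving the vinyl sulfoxide.

The single change between the two drawings: the methoxy member carries a methoxy group where the 3-chlorophenyl member carries a 3-chlorophenyl group, and every other atom is drawn the same. Each alkyne is terminal. C1 and C3 share the triple bond, C3 bears a hydrogen, and C1 is attached to a saturated carbon that holds two methyl groups and the varied group. None of that carbon's bonds changes. The partner is the same in both reactions: the sulfenic acid with a methyl group on S4, S4 bonded to O5, and H5 on O5.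

The bond changes are shared by both members. Two bonds form, C3-H5 and C1-S4, and one breaks, O5-H5. The triple bond C3-C1 is a double bond in the product, and the sulfur-oxygen bond, single in the acid, is drawn double there.

Now the position of the varied group: it sits on the saturated carbon, next to C1 and two bonds from C3. In the methoxy member, the oxygen of the group is bonded straight to that carbon. In the 3-chlorophenyl member, a ring carbon is bonded to it, and the chlorine stands at the meta position of the ring, several bonds away from C1.

Each product is a vinyl sulfoxide. C1 holds S4, the saturated carbon and the double bond to C3; C3 is a methylene end that includes H5; S4 holds its methyl group and O5.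

A gap is called only where it is larger than 1.0 kcal/mol; the kind of energy and the medium stay the same throughout: electronic energy, in the gas phase; each structure is the one optimised at B3LYP-D3(BJ)/def2-SVP, whatever the level of its energy; both members' barriers are counted from the separated molecules.

For the methoxy member the barrier at B3LYP/def2-SVP is 12.3 kcal/mol, for the 3-chlorophenyl member it is 14.0 kcal/mol: the methoxy member has the lower barrier, by 1.7 kcal/mol.

The methoxy member comes to a barrier of 4.5 kcal/mol at B3LYP-D3(BJ)/def2-SVP, the 3-chlorophenyl member to one of 3.2 kcal/mol; the gap is 1.3 kcal/mol, and the lower barrier is the 3-chlorophenyl member's.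

From B3LYP/def2-SVP to B3LYP-D3(BJ)/def2-SVP the methoxy member's barrier moves by -7.8 kcal/mol and the 3-chlorophenyl member's by -10.8 kcal/mol; taken as the 3-chlorophenyl member's barrier less the methoxy member's, the gap is +1.7 kcal/mol at B3LYP/def2-SVP and -1.3 kcal/mol at B3LYP-D3(BJ)/def2-SVP, a move of 3.0 kcal/mol.

For the 274 pairs counted in this class, which 197 reactions make up, a barrier's move has a median size of 6.4 kcal/mol, a gap's move one of 0.5 kcal/mol, and eight of ten gaps move by no more than 1.0 kcal/mol; counted over the 125 pairs whose gap is called at B3LYP/def2-SVP: the same order at B3LYP-D3(BJ)/def2-SVP in 93, the other order in 1, too close to call in 31; this pair is among those counted.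

With a further pair of the class in view, the gap at B3LYP-D3(BJ)/def2-SVP is usually found within 1.0 kcal/mol of the gap at B3LYP/def2-SVP; a single barrier is another matter: its median move, 6.4 kcal/mol, is at least twice the gap's, 0.5 kcal/mol; what is counted is what the change of level does to a pair's gap, not the error of either level.

The gap of this pair moves by 3.0 kcal/mol, which lies beyond the 1.0 kcal/mol that covers eight cases of ten; the pair's order turns: the methoxy member has the lower barrier at B3LYP/def2-SVP, the 3-chlorophenyl member at B3LYP-D3(BJ)/def2-SVP.

How often such an estimate holds was counted on some computed cases of the class; for further cases it may hold less often.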